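`C#[C:3][C:5](C)=O.C=[CH:7][NH2:2]`

Start with the ring of four atoms in which the bonds change at the saddle point: C3, C5, N2 and C7, taken round the ring. Here is the reaction as drawn: `C#[C:3][C:5](C)=O.C=[CH:7][NH2:2]>>C[C:5](=O)[NH2:2].C#[C:3][CH:7]=C`. In this step, as in every member of its class, a carbon-carbon bond forms, a carbon-nitrogen bond forms, a carbon-carbon bond breaks and a carbon-nitrogen bond breaks; the members are steps that start from two molecules, all from a public data set and recomputed here. In the steps of one class the same bonds change and the same ones share an atom; the members have at most 10 non-hydrogen atoms.

What are the two molecules? The one on the left is a ketone. Its carbonyl carbon, C5, carries the oxygen by a double bond, a methyl group, and C3 as its third neighbour. C3 is the inner carbon of a terminal alkyne: it holds a triple bond to the end carbon, which bears one hydrogen. The other molecule is vinylamine. Its nitrogen, N2, is an amino nitrogen with two hydrogens, and it is joined to C7, which bears one hydrogen and a double bond to a terminal methylene group. No formal charge is drawn on any atom.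

Which bonds change? C3-C7 forms, joining the alkyne carbon to the vinyl carbon. C5-N2 forms, joining the carbonyl carbon to the nitrogen. C5-C3 breaks, which takes the alkyne off the carbonyl carbon. N2-C7 breaks, which takes the nitrogen off the vinyl carbon.

And what is new in the products? C5 now bears nitrogen, in acetamide. C7 now bears the alkyne carbon C3, in vinylacetylene.

One level throughout, B3LYP-D3(BJ)/def2-SVP, geometries and harmonic frequencies included; 298.15 K, ideal gases at 1 atm each; in this class two molecules meet at the saddle point; each barrier is taken from the separated molecules. The Gibbs free energy of activation is the electronic barrier plus the changes in zero-point energy and thermal enthalpy, plus the entropy term, which is minus the temperature times the change in entropy. This step's barrier goes from 64.4 kcal/mol in electronic energy to 78.1 kcal/mol in free energy: by +13.7 kcal/mol. The entropy term alone comes to +13.6 kcal/mol: at the saddle point two molecules move as one unit, and free motion has turned into vibration. 34 steps counted for the class: a median correction of +13.6 kcal/mol, four in five between +12.4 kcal/mol and +15.6 kcal/mol; this step's correction lies inside that range. The rule to carry over: electronic barrier plus 13.6 kcal/mol gives the barrier in free energy, within 2.0 kcal/mol for at least four in five counted steps. On this step the rule predicts 78.0 kcal/mol, the calculation finds 78.1 kcal/mol, 0.1 kcal/mol away, inside the margin.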